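Which bonds have to be made and broken in `CC(C)(C)C[C:7](=[O:9])[CH2:2][SiH3:5]>>CC(C)(C)C[C:7]([O:9][SiH3:5])=[CH2:2]`?

As drawn, from left to right, this step is a 1,3-shift of a silyl group from carbon to oxygen.

Si5-O9 is the new bond, and Si5-C2 is lost. On the left stands a ketone: C7 is double-bonded to O9 and single-bonded to C2. C2 is a methylene carbon and carries the silyl group, which is Si5 with three hydrogens. The third substituent on C7 is a methylene that bears a tert-butyl group. O9 has C7 as its one partner on this side. On the right stands a silyl enol ether, in which O9 links C7 to Si5. C2-C7 rises to a double bond, and C7-O9 drops to a single bond. C2 now ends the chain as a terminal methylene with two hydrogens, and Si5 has oxygen as its one neighbour beyond its hydrogens.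

The geometries come from B3LYP-D3(BJ)/def2-SVP and stay the same at both levels; the comparison is of electronic energies in the gas phase; each reaction energy is taken between the reactant and the product, each at its lowest located minimum. At B3LYP-D3(BJ)/def2-SVP this step's reaction energy is -5.2 kcal/mol; at ωB97M-V/def2-TZVP it is -7.4 kcal/mol, a shift of -2.2 kcal/mol. Over 203 counted steps of this class, the median shift is -1.8 kcal/mol, with eight of ten between -2.6 kcal/mol and -0.4 kcal/mol; among those counted, this step lies inside that span. With a further step of this class in hand, take 1.8 kcal/mol off its reaction energy at B3LYP-D3(BJ)/def2-SVP to estimate the one at ωB97M-V/def2-TZVP, with a margin of 1.4 kcal/mol, that span's farthest reach from its median; the margin tells how well the one level can stand in for the other in this class, not how accurate either is. Applied to this step, the rule turns -5.2 kcal/mol into -7.0 kcal/mol (less 1.8 kcal/mol); at ωB97M-V/def2-TZVP the calculation gives -7.4 kcal/mol; 0.4 kcal/mol apart, inside the margin.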